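Two new bonds have to be made in `O=[C:2]=[C:4](Cl)Cl.COCC[C:9]#[CH:7]>>COCC[C:9]1=[CH:7][C:2](=O)[C:4]1(Cl)Cl`: C4-C9 closes between the carbon bearing the two chlorine atoms and the alkyne carbon bearing the methoxyethyl chain, and C2-C7 closes between the carbonyl carbon and the alkyne carbon bearing hydrogen. The C4-C2 double bond drops to a single bond, and the C7-C9 triple bond becomes a double bond. C2, C4, C9 and C7 make up a four-membered ring in the product, with the carbonyl oxygen still on C2, both chlorine atoms still on C4 and the methoxyethyl chain still on C9. The step drawn here, read from left to right, is a [2+2] cycloaddition of a ketene with an alkyne to a cyclobutenone.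

The saddle point of this step and the minima on both sides were optimised at B3LYP-D3(BJ)/def2-SVP in the gas phase. Each further level named below is a single point on those structures. How high is the climb from the separated molecules to the saddle point? What is the reaction energy? And how far do these numbers differ from one level of theory to another?

Unless something else is named, an energy here is an electronic energy at B3LYP-D3(BJ)/def2-SVP in the gas phase and a barrier is counted from the separated molecules. The step has to pass a 6.9 kcal/mol barrier at B3LYP-D3(BJ)/def2-SVP in the gas phase, in electronic energy, above the separated molecules. The calculation assigns it a reaction energy of -61.1 kcal/mol at B3LYP-D3(BJ)/def2-SVP in the gas phase, in electronic energy, between the separate, relaxed molecules of the two sides.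

The basis set is the first thing to change. Next stands B3LYP-D3(BJ)/def2-TZVP, which differs from the geometry's own level in its basis set alone. This single point gives a 10.6 kcal/mol barrier at B3LYP-D3(BJ)/def2-TZVP//B3LYP-D3(BJ)/def2-SVP in the gas phase, in electronic energy, above the separated molecules. From B3LYP-D3(BJ)/def2-SVP to B3LYP-D3(BJ)/def2-TZVP//B3LYP-D3(BJ)/def2-SVP the barrier, counted from the separated molecules, rises by 3.7 kcal/mol; both barriers are in electronic energy in the gas phase. For the two sides of the step, the same calculation has a reaction energy of -52.9 kcal/mol at B3LYP-D3(BJ)/def2-TZVP//B3LYP-D3(BJ)/def2-SVP in the gas phase, in electronic energy, between the separate, relaxed molecules of the two sides.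

Then comes B3LYP/6-31G(d), which differs from the geometry's own level in its basis set and in the dispersion term. Here the step has a 14.7 kcal/mol barrier at B3LYP/6-31G(d)//B3LYP-D3(BJ)/def2-SVP in the gas phase, in electronic energy, above the separated molecules. From B3LYP-D3(BJ)/def2-SVP to B3LYP/6-31G(d)//B3LYP-D3(BJ)/def2-SVP the barrier, counted from the separated molecules, rises by 7.8 kcal/mol; both barriers are in electronic energy in the gas phase. The two sides of the step stand at a reaction energy of -54.6 kcal/mol at B3LYP/6-31G(d)//B3LYP-D3(BJ)/def2-SVP in the gas phase, in electronic energy, between the separate, relaxed molecules of the two sides.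

The last single point, on the same structures, changes the functional alone and yields a 5.2 kcal/mol barrier at PBE0-D3(BJ)/def2-SVP//B3LYP-D3(BJ)/def2-SVP in the gas phase, in electronic energy, above the separated molecules. For the two sides of the step, it has a reaction energy of -69.8 kcal/mol at PBE0-D3(BJ)/def2-SVP//B3LYP-D3(BJ)/def2-SVP in the gas phase, in electronic energy, between the separate, relaxed molecules of the two sides. From B3LYP-D3(BJ)/def2-SVP to PBE0-D3(BJ)/def2-SVP//B3LYP-D3(BJ)/def2-SVP the barrier, counted from the separated molecules, falls by 1.7 kcal/mol; both barriers are in electronic energy in the gas phase.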